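In `CS[C:8]([O:2][CH2:5][C:1](OC(C)=O)=[CH2:7])=[S:3]>>CS[C:8](=[O:2])[S:3][CH2:7][C:1](OC(C)=O)=[CH2:5]`, a new bond S3-C7 forms between the thione sulfur and the terminal alkene carbon, and O2-C5 breaks between the single-bonded oxygen and its methylene carbon. The reactant is built around C8, which bears the thione sulfur S3 by a double bond, O2 by a single bond, and the sulfur of a methylthio group. From O2 the chain runs through the methylene carbon C5 to C1, and C1 carries a double bond to the terminal methylene carbon C7. C1 is the middle carbon of this allyl unit and bears an acetoxy group, attached through its oxygen. C5 and C7 carry only hydrogens beside their bonds to the chain. The atoms S3, C8, O2, C5, C1 and C7 make up the reacting ring of six atoms, and the transition state has the boat shape. In the same step, C8-O2 rises to a double bond, S3-C8 drops to a single bond, C5-C1 rises to a double bond, and C1-C7 drops to a single bond. The product is a carbonyl compound at C8, with C7 now bearing S3 and C5 now the terminal alkene carbon.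

We have computed 40 reactions of this reaction's class ourselves and counted them into a card (the numbers of one class's reactions, counted together); as drawn, each of them is a [3,3] rearrangement of an O-allylic thiono compound to the S-allylic thiolo compound, drawn as one step; they all start from an O-allylic S-methyl xanthate, N,N-dimethylthionocarbamate, O-methyl thionocarbonate or thionoester, and bear on the allyl part no group, one group on the middle carbon, or two methyl groups on the carbon that bears oxygen or the far end carbon; of each the card counts the path that passes through a boat-shaped saddle point. Measured from the minimum at the reactant end of the path, every barrier here is an electronic energy at ωB97M-V/def2-TZVP//B3LYP-D3(BJ)/def2-SVP in the gas phase. 31.5 kcal/mol is the card's median barrier, and 26.7 kcal/mol to 34.3 kcal/mol holds eight of ten of its barriers. With each member left out in turn, the median of the others misses its barrier by 2.1 kcal/mol on the mean and comes within two kcal/mol for 65% of them. Estimated from the other members alone, this reaction's barrier is 31.5 kcal/mol. Calculated, this reaction's barrier is 32.9 kcal/mol. The range of eight in ten of the card's barriers has this one inside it. The estimate missed by 1.4 kcal/mol, too low; that is smaller than the card's mean error of 2.1 kcal/mol. At the saddle point, eight of ten of the card's reactions show S3-C7 at 2.43 Å to 2.67 Å; estimate 2.58 Å, calculation 2.59 Å; eight of ten of the card's reactions show O2-C5 at 1.83 Å to 1.94 Å; estimate 1.90 Å, calculation 1.93 Å.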